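`O[c:9]1[n:8]o[cH:5][cH:6]1`

Student: How high is the barrier for closing C5-N8 across this ring, and what does the transition state look like?

Let us start with what a forecaster had in hand before any number existed. It saw the reactant `Oc1ccon1`, the product `OC1=CC2ON12`, the bonds that change, and the method and medium of the calculation. It saw no energy, no length and no bond order. The whole step, with labels, is `O[c:9]1[n:8]o[cH:5][cH:6]1>>O[C:9]1=[CH:6][CH:5]2O[N:8]12`.

Read the drawing yourself. The reactant is a five-membered ring that holds one oxygen and the nitrogen N8 side by side, with a hydroxyl group on C9. C5 and N8 are both bonded to the ring oxygen and have no bond to each other. In the product the new bond C5-N8 closes. That cuts the ring into a three-membered ring of C5, N8 and the oxygen, and a four-membered ring of C5, C6, C9 and N8, which share the new bond. As drawn, no bond breaks.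

Now the forecast. The forecaster reasoned that the cost of the step would be the lost delocalisation of the ring plus the tension built into the two small rings. It thought that the hydroxyl group would help the reactant more than the product, and that this should push the barrier up. It expected a cost like that of folding a benzene-like ring into a bicycle. It expected that cost to be moderated downward by the weaker delocalisation of a five-membered heterocycle, yet kept high by the two small rings. The forecaster judged the step to be strongly endothermic, and it concluded that the transition state should look like the product, that is, be late. From a late transition state it inferred that the distance between C5 and N8 should already be shortened most of the way to a single bond.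

Now to the geometry that the calculation gives. The optimised saddle point has a single imaginary frequency of 945i cm-1, and it shows C5-N8 measuring 1.86 Å at the transition state. On that distance, the forecast of 1.80 Å for C5-N8 was 0.06 Å too short, which counts as a hit. For scale, the closed bicycle has C5-N8 measuring 1.45 Å at the product end of the path.

How far along is the bonding at that point? A convention is needed here: charges are IAO charges and bond orders are Wiberg bond orders in the IAO basis, at B3LYP-D3(BJ)/def2-SVP. The new contact carries a bond order of 0.43 for C5-N8 at the transition state, and C5-N8 has covered 36% of the way to its product bond order. Around the ring, the saddle point has a bond order of 1.08 for C5-C6, a bond order of 1.48 for C9-C6 and a bond order of 1.12 for C9-N8. As for the course of these changes, along the path the bonds change in one stage. The two atoms that meet also differ in charge between the two points. C5 goes from 0.06 e on C5 at the reactant end of the path to 0.33 e on C5 at the transition state. N8 goes from -0.21 e on N8 at the reactant end of the path to -0.33 e on N8 at the transition state. Regarding the place of the saddle point on the path, the blind forecast that the transition state would be late does not hold: the transition state is early.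

That leaves your question about the height. One more convention before the energies: energies are given in electronic energy at ωB97M-V/def2-TZVP//B3LYP-D3(BJ)/def2-SVP in the gas phase, unless something else is named, and a barrier is counted from the minimum at the reactant end of the path. The bicycle lies at a 68.7 kcal/mol reaction energy in electronic energy between the minima at the two ends of the path at ωB97M-V/def2-TZVP//B3LYP-D3(BJ)/def2-SVP in the gas phase. Three methods were applied to the same geometries: with the saddle point and the minima on both sides kept as optimised at B3LYP-D3(BJ)/def2-SVP, the barrier in electronic energy above the minimum at the reactant end of the path in the gas phase comes to 96.8 kcal/mol at B3LYP-D3(BJ)/def2-SVP, 94.4 kcal/mol at M06-2X/def2-TZVP and 93.1 kcal/mol at ωB97M-V/def2-TZVP. Against the value from the third of them, the blind forecast of 68.0 kcal/mol for the barrier in electronic energy above the minimum at the reactant end of the path at ωB97M-V/def2-TZVP//B3LYP-D3(BJ)/def2-SVP in the gas phase was 25.1 kcal/mol too low.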